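Start with what the drawing of `O/[CH:4]=[C:3](\O)[C:2](=[O:6])[OH:9]` shows. C2 is the carbon of a carboxylic acid group: it carries the carbonyl oxygen O6 and the hydroxyl oxygen O9. Next to it sits C3, which bears a hydroxyl group of its own and is double-bonded to C4. C4 carries one hydrogen and another hydroxyl group. So every carbon of this three-carbon chain has oxygen on it.

Now the product, `O[CH:4]([OH:9])[C:3](O)=[C:2]=[O:6]`. The hydroxyl group of O9 has left C2 and sits on C4, which holds two hydroxyl groups and a hydrogen. In bond terms, C2-O9 breaks and C4-O9 forms. C3-C4 drops to a single bond, and C2-C3 rises to a double bond. C2 is left with two double bonds, one to C3 and one to O6. The whole hydroxyl group travels from one end of the chain to the other, and at the saddle point the reacting atoms C2, C3, C4 and O9 form a ring of four atoms.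

The saddle point and the minima on both sides of it were optimised at B3LYP-D3(BJ)/def2-SVP in the gas phase; each other level is a single point on those geometries. For a chemist who wants to use such a result, three questions are open. How high is the climb to this four-membered arrangement? What does each of the other levels make of it? And where does the product end of the path lie against the starting acid?

A word on conventions: what follows is electronic energy at B3LYP-D3(BJ)/def2-SVP in the gas phase wherever nothing else is named, with each barrier counted from the minimum at the reactant end of the path.

For the climb, the calculation gives a barrier in electronic energy above the minimum at the reactant end of the path at B3LYP-D3(BJ)/def2-SVP in the gas phase that comes to 65.4 kcal/mol. With the dispersion term left off, it gives a barrier in electronic energy above the minimum at the reactant end of the path at B3LYP/def2-SVP//B3LYP-D3(BJ)/def2-SVP in the gas phase that comes to 65.4 kcal/mol. The next level in line yields a barrier in electronic energy above the minimum at the reactant end of the path at M06-2X/def2-TZVP//B3LYP-D3(BJ)/def2-SVP in the gas phase that comes to 68.7 kcal/mol. The last one yields a barrier in electronic energy above the minimum at the reactant end of the path at ωB97M-V/def2-TZVP//B3LYP-D3(BJ)/def2-SVP in the gas phase that comes to 65.3 kcal/mol.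

Now the two ends of the path. At the geometry's own level the calculation finds a reaction energy in electronic energy between the minima at the two ends of the path at B3LYP-D3(BJ)/def2-SVP in the gas phase that comes to 37.4 kcal/mol. The same method taken alone gives a reaction energy in electronic energy between the minima at the two ends of the path at B3LYP/def2-SVP//B3LYP-D3(BJ)/def2-SVP in the gas phase that comes to 37.4 kcal/mol. Then comes a reaction energy in electronic energy between the minima at the two ends of the path at M06-2X/def2-TZVP//B3LYP-D3(BJ)/def2-SVP in the gas phase that comes to 34.7 kcal/mol. The fourth level gives a reaction energy in electronic energy between the minima at the two ends of the path at ωB97M-V/def2-TZVP//B3LYP-D3(BJ)/def2-SVP in the gas phase that comes to 34.7 kcal/mol.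

What remains is how each change of level shifts the barrier against the geometry's own level, in the same order. According to the calculation, at B3LYP-D3(BJ)/def2-SVP, in electronic energy, the D3(BJ) dispersion term moves the barrier, counted from the minimum at the reactant end of the path, by 0.0 kcal/mol, which counts as about the same. Going on, in electronic energy in the gas phase, the change from B3LYP-D3(BJ)/def2-SVP to M06-2X/def2-TZVP//B3LYP-D3(BJ)/def2-SVP raises the barrier, counted from the minimum at the reactant end of the path, by 3.3 kcal/mol. Finally, in electronic energy in the gas phase, the change from B3LYP-D3(BJ)/def2-SVP to ωB97M-V/def2-TZVP//B3LYP-D3(BJ)/def2-SVP moves the barrier, counted from the minimum at the reactant end of the path, by 0.1 kcal/mol, which counts as about the same.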